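In the ring of `C[c:9]1[n:1][cH:7][cH:10][n:11][n:4]1`, six atoms of which three are nitrogens, a methyl group sits on C9, and C9 stands between N1 and N4. The ring carbon opposite C9 is C10, which carries a hydrogen and stands between C7 and N11. C7 also carries a hydrogen and is bonded to N1, while N4 and N11 are bonded to each other as an adjacent pair of ring nitrogens. The second molecule, `CC[C:5](C(=O)OC)=[CH2:3]`, is an alkene with a methylene end, C3, which bears two hydrogens. Its other alkene carbon, C5, bears an ethyl group and a methyl ester group, the ester being attached through its carbonyl carbon. The reaction as drawn is `C[c:9]1[n:1][cH:7][cH:10][n:11][n:4]1.CC[C:5](C(=O)OC)=[CH2:3]>>CC[C@:5]1(C(=O)OC)[C@@H:10]2[CH:7]=[N:1][C@@:9](C)([N:4]=[N:11]2)[CH2:3]1`. As drawn, from left to right, this step is a Diels-Alder reaction of an azine with an alkene.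

Two bonds form. C9-C3 joins the ring carbon with the methyl group to the methylene end of the alkene, and C10-C5 joins the ring carbon with the hydrogen to the alkene carbon with the ethyl and ester groups. The two new bonds thus differ in what stands on their atoms: methyl on C9 and two hydrogens on C3 at the one, a hydrogen on C10 and the ethyl and ester groups on C5 at the other. Between the two drawn structures, C3-C5 drops to a single bond. Within the ring of the azine, C9-N4, N11-C10, C9-N1 and C7-C10 each drop to a single bond, N4-N11 rises to a double bond, and N1-C7 rises to a double bond. Every atom of both partners stays in the product, `CC[C@@:5]1(C(=O)OC)[CH2:3][C@@:9]2(C)[N:1]=[CH:7][C@@H:10]1[N:11]=[N:4]2`, which is bicyclic. C9 and C10 are its bridgeheads, and three bridges of two atoms each link them: N4 with N11, N1 with C7, and C3 with C5. In this product C9 carries the methyl group, N1, N4 and C3, and C10 carries its hydrogen, C7, N11 and C5. C5 carries the ethyl group, the ester group, C3 and C10, and C3 is a ring methylene group between C9 and C5.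

How far a bond has come means the share that it has made of its change in Wiberg bond order between the path's two ends; energies are electronic, at B3LYP-D3(BJ)/def2-SVP, in the gas phase, counted from the complex of the two partners. 24.3 kcal/mol is the barrier, -2.4 kcal/mol the reaction energy. The saddle point has C9-C3 at 2.02 Å (bond order 0.47) and C10-C5 at 2.20 Å (bond order 0.35). At the saddle point the two forming bonds have come 44% of their way on the mean; its class, 422 steps computed alike, has a median of 42%, with eight of ten from 39% to 45%: this step lies at the upper edge of that span, within a point of its end. These steps split at their median reaction energy, -5.7 kcal/mol: the more downhill half has its saddle points at a median of 41%, the other half at 44%: in this class the bonds have come less far at the saddle points of the more downhill steps; this step is of the less downhill half. Three classes, computed alike and ordered by their median reaction energies, each with that median and, behind it, the median of how far the bonds have come at its saddle points: 39 steps of the kind a ring closure of an N-imidoyl nitrile imine to a 4H-1,2,4-triazole: -50.8 kcal/mol, 11%; 227 steps of the kind a 1,3-dipolar cycloaddition of an azimine to an alkene: -29.2 kcal/mol, 38%; this step's own class, 422 steps: -5.7 kcal/mol, 42%. On a next step of this step's class allow for 3 points to either side of the class's median: eight of ten or more of its steps lie within that; less far the more downhill that next step is. For steps of this kind the more reliable ωB97M-V/def2-TZVP puts the reaction energy about 6 kcal/mol lower than B3LYP-D3(BJ)/def2-SVP does, which would make it about -8 kcal/mol for this step. At ωB97M-V/def2-TZVP the median reaction energy for this step's class would be about -12 kcal/mol in place of -5.7 kcal/mol. At ωB97M-V/def2-TZVP the median reaction energy for the ring closure of an N-imidoyl nitrile imine to a 4H-1,2,4-triazole would be about -59 kcal/mol in place of -50.8 kcal/mol.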